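Follow the step `C[N-:3][N+:1]#[C:2]C(F)(F)F.CC[C:8]#[CH:6]>>CC[c:8]1[n:3](C)[n:1][c:2](C(F)(F)F)[cH:6]1` along its path: where does the transition state lie, how high is the barrier, and do the two new bonds change together or one after the other?

Two bonds have to be made: C2-C6 and N3-C8. No bond has to break outright; N1-N3, C2-N1 and C6-C8 all remain as bonds of the new ring. Now read the partners atom by atom. In `C[N-:3][N+:1]#[C:2]C(F)(F)F` a chain of three atoms runs N3, N1, C2. N3 carries the methyl group and the formal negative charge, N1 carries the formal positive charge and is drawn with a triple bond to C2, and C2 carries the trifluoromethyl group. In `CC[C:8]#[CH:6]` the atoms C6 and C8 are joined by a triple bond: C6 is the terminal carbon with its hydrogen, and C8 carries the ethyl group. The two outer atoms of the chain are the ones that find new partners: C2 is bonded to C6 in the product, and N3 to C8. In the product `CC[c:8]1[n:3](C)[n:1][c:2](C(F)(F)F)[cH:6]1`, N1, N3, C8, C6 and C2 make up a five-membered ring, with the methyl group on N3, the ethyl group on C8, the trifluoromethyl group on C2 and the hydrogen on C6.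

As drawn, from left to right, this step is a 1,3-dipolar cycloaddition of a nitrile imine to an alkyne.

What is open can be put in three questions. Where along the path does the transition state lie? How high is it? And do C2-C6 and N3-C8 change together or one after the other?

Two conventions hold for all that comes next. Energies are given in electronic energy at B3LYP-D3(BJ)/def2-SVP in the gas phase, unless something else is named, and a barrier is counted from the complex of the two partners. The bond orders are of Wiberg's kind, in the IAO basis.

The saddle point is the place to start. The transition state lies at 17% of the stretch of the path in which the bonds change, and judged by how far the bond changes have come, the transition state is early.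

What does the molecule look like there? Read the two distances between the partners, C2-C6 and N3-C8, and the energy that goes with them. 17% into the stretch of the path in which the bonds change, the electronic energy at B3LYP-D3(BJ)/def2-SVP in the gas phase stands at 9.7 kcal/mol above the complex of the two partners; C2-C6 is 2.28 Å long (bond order 0.23), N3-C8 is 2.59 Å long (0.14).

How high is the barrier, then? The climb comes out as a 9.7 kcal/mol barrier in electronic energy above the complex of the two partners at B3LYP-D3(BJ)/def2-SVP in the gas phase. Beside it stands an 11.8 kcal/mol barrier in electronic energy above the complex of the two partners at ωB97M-V/def2-TZVP//B3LYP-D3(BJ)/def2-SVP in the gas phase.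

The next thing to look at is the sequence of events in the two new bonds. Along the path the bonds change in one stage. As for their order, along the path C2-C6 changes before N3-C8. For each bond taken alone, C2-C6 is half changed at 40% of the stretch of the path in which the bonds change, and N3-C8 is half changed at 59% of that stretch.

Next, turn to the ring of five atoms as it stands much further along, and read the same two distances once more. 99% into the stretch of the path in which the bonds change, the electronic energy at B3LYP-D3(BJ)/def2-SVP in the gas phase stands at 85.1 kcal/mol below the complex of the two partners; C2-C6 is 1.44 Å long (bond order 1.26), N3-C8 is 1.48 Å long (1.17). The point at 99% of that stretch is not the path's end: its energy stands 25.8 kcal/mol above the minimum at the product end of the path. The calculation gives a -110.9 kcal/mol reaction energy in electronic energy between the minima at the two ends of the path at B3LYP-D3(BJ)/def2-SVP in the gas phase.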